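`c1csc([C:6]#[N+:1][O-:9])c1.COC(=O)[CH:3]=[CH2:5]`

The ring in which the bonds change holds five atoms: C6, N1 and O9 of one reactant, C3 and C5 of the other. The reaction as drawn is `c1csc([C:6]#[N+:1][O-:9])c1.COC(=O)[CH:3]=[CH2:5]>>COC(=O)[C@@H:3]1[O:9][N:1]=[C:6](c2cccs2)[CH2:5]1`. As drawn, from left to right, this step is a 1,3-dipolar cycloaddition of a nitrile oxide to an alkene.

Read the left side atom by atom. C6 carries the thiophene ring and is drawn triple to N1, which bears the positive charge; O9 stands on N1 and bears the negative charge. In the other reactant, C3 carries the ester group and is drawn double to C5, a methylene end. The chain C6, N1, O9 has two ends, and each end finds one carbon of the alkene: C6 bonds to C5 and O9 bonds to C3. Two bonds form, C6-C5 and O9-C3, and they close the ring. C5-C3 drops to a single bond. C6-N1 is drawn double on the right, and O9-N1 is drawn single on both sides. Read round the ring of the product, O9 is bonded to C3 and to N1, N1 to C6, C6 to C5, and C5 to C3. C3 keeps the ester group and C6 keeps the thiophene ring.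

Three matters are open: how high the barrier stands, where the transition state lies on the stretch of changing bonds, and what energy the whole step has.

Energies are given in electronic energy at B3LYP-D3(BJ)/def2-SVP in the gas phase and a barrier is counted from the complex of the two partners, unless something else is named. By bond order is meant the Wiberg bond order in the IAO basis. The pairs of atoms to watch on the path are C6 with C5 and O9 with C3. 24% of the way along the stretch of the path in which the bonds change, the electronic energy at B3LYP-D3(BJ)/def2-SVP in the gas phase lies 14.1 kcal/mol above the complex of the two partners; C6-C5 measures 2.28 Å (bond order 0.20), O9-C3 measures 2.48 Å (0.12).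

How high is the barrier? The path passes through a barrier that comes to 14.9 kcal/mol above the complex of the two partners, in electronic energy at B3LYP-D3(BJ)/def2-SVP in the gas phase. Beside it stands a barrier that comes to 16.9 kcal/mol above the complex of the two partners, in electronic energy at ωB97M-V/def2-TZVP//B3LYP-D3(BJ)/def2-SVP in the gas phase.

Where on the path does the transition state lie? The transition state comes at 33% of the stretch of the path in which the bonds change.

How far have the two forming bonds come at that point? The two forming bonds have made 26% of their change in bond order at the transition state, on average: by that measure (under 40% early, over 60% late) it is early; where it lies on the way, in per cent of the stretch, is another measure. Along the path the bonds change in one stage.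

On the product side of the transition state, the atoms to look at are again C6 with C5 and O9 with C3. 98% of the way along the stretch of the path in which the bonds change, the electronic energy at B3LYP-D3(BJ)/def2-SVP in the gas phase lies 25.1 kcal/mol below the complex of the two partners; C6-C5 measures 1.55 Å (bond order 0.96), O9-C3 measures 1.63 Å (0.82).

At 98% of that stretch the path is not yet at its end: the energy there lies 6.7 kcal/mol above the minimum at the product end of the path. The whole step has a reaction energy that comes to -31.8 kcal/mol between the minima at the two ends of the path, in electronic energy at B3LYP-D3(BJ)/def2-SVP in the gas phase. B3LYP-D3(BJ)/def2-SVP puts this step's reaction energy too high: on the same geometries ωB97M-V/def2-TZVP gives -41.7 kcal/mol.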